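`C[C:9](=O)[n:2]1[c:1](=O)[o:3][nH:4]1`

Student: If I quote a barrier for this rearrangement, how much does the number depend on the level I name with it?

Tutor: Begin with the bonds. One bond is made, C1-C9, and it forms between the ring carbonyl carbon and the carbonyl carbon of the acetyl group. Two bonds go: N2-C9 breaks, and C1-O3 breaks. The whole step reads `C[C:9](=O)[n:2]1[c:1](=O)[o:3][nH:4]1>>C[C:9](=O)/[C:1]([O-])=[N:2]\[NH+:4]=[O:3]`.

Look at the reactant `C[C:9](=O)[n:2]1[c:1](=O)[o:3][nH:4]1`. It is a ring of four atoms as drawn, made of N2, C1, O3 and N4. The acetyl group hangs on N2 through C9. In the product `C[C:9](=O)/[C:1]([O-])=[N:2]\[NH+:4]=[O:3]` the ring is open, C9 is attached to C1, and the chain runs from C1 through N2 and N4 to O3. C1 carries an oxygen with a negative formal charge, and N4 carries the positive one. In the drawing, N4-O3 and C1-N2 rise to double bonds, and the bond from C1 to its carbonyl oxygen drops to a single bond. At the saddle point the reacting atoms form a ring of five atoms.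

Now the convention, which we need ahead of any energy: barriers are counted from the minimum at the reactant end of the path; unless something else is named they are given in electronic energy, in the gas phase, at B3LYP-D3(BJ)/def2-SVP. The saddle point and the minima on both sides were optimised there, and every other level is a single point on those geometries.

What is open? What does leaving out the dispersion term do to the barrier? What does each of the two other levels do to it?

Take the shifts in turn. With the dispersion term left out, in electronic energy in the gas phase, the change from B3LYP-D3(BJ)/def2-SVP to B3LYP/def2-SVP//B3LYP-D3(BJ)/def2-SVP moves the barrier, counted from the minimum at the reactant end of the path, by 0.6 kcal/mol, which counts as about the same. Next, in electronic energy in the gas phase, the change from B3LYP-D3(BJ)/def2-SVP to M06-2X/def2-TZVP//B3LYP-D3(BJ)/def2-SVP raises the barrier, counted from the minimum at the reactant end of the path, by 4.2 kcal/mol. For the remaining level, in electronic energy in the gas phase, the change from B3LYP-D3(BJ)/def2-SVP to ωB97M-V/def2-TZVP//B3LYP-D3(BJ)/def2-SVP raises the barrier, counted from the minimum at the reactant end of the path, by 2.9 kcal/mol.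

Here are the barriers themselves, in the same order of levels: the barrier in electronic energy above the minimum at the reactant end of the path in the gas phase, always with the saddle point and the minima on both sides as optimised at B3LYP-D3(BJ)/def2-SVP, comes to 58.4 kcal/mol at B3LYP-D3(BJ)/def2-SVP, 59.0 kcal/mol at B3LYP/def2-SVP, 62.5 kcal/mol at M06-2X/def2-TZVP and 61.2 kcal/mol at ωB97M-V/def2-TZVP.

The reaction energies deserve a paragraph of their own. At the geometry's own level the calculation finds a reaction energy in electronic energy between the minima at the two ends of the path at B3LYP-D3(BJ)/def2-SVP in the gas phase that comes to 13.2 kcal/mol. The single point with the dispersion term left out yields a reaction energy in electronic energy between the minima at the two ends of the path at B3LYP/def2-SVP//B3LYP-D3(BJ)/def2-SVP in the gas phase that comes to 13.7 kcal/mol. Then comes a reaction energy in electronic energy between the minima at the two ends of the path at M06-2X/def2-TZVP//B3LYP-D3(BJ)/def2-SVP in the gas phase that comes to 18.5 kcal/mol. The list closes with a reaction energy in electronic energy between the minima at the two ends of the path at ωB97M-V/def2-TZVP//B3LYP-D3(BJ)/def2-SVP in the gas phase that comes to 18.0 kcal/mol.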